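Two methyl groups, an aryl ring and a hydroxyl group sit on or next to the reacting atoms of `[CH3:5][OH:6].C[C:9](C)=[N:7]c1cc(F)cc(F)c1>>[CH2:5]=[O:6].C[CH:9](C)[NH:7]c1cc(F)cc(F)c1`. The step drawn here, read from left to right, is an uncatalysed transfer of two hydrogens from an alcohol to an imine. The alcohol `[CH3:5][OH:6]` is methanol: C5 bears H5, two further hydrogens and O6, and O6 bears H6. The imine `C[C:9](C)=[N:7]c1cc(F)cc(F)c1` carries a double bond between C9 and N7. C9 bears two methyl groups and no hydrogen. N7 bears a benzene ring through one ring carbon, and that six-membered ring carries two fluorine atoms, each meta to the carbon joined to N7. Neither fluorine stands ortho to N7, and the ring carbons ortho and para to that attachment point bear hydrogen. The two hydrogens that change partners start on different atoms of the alcohol: H5 on carbon, H6 on oxygen. They also end on different atoms of the imine, H5 on carbon and H6 on nitrogen. On the alcohol side, H5-C5 breaks and O6-H6 breaks, and C5-O6 rises to a double bond. On the imine side, C9-N7 drops to a single bond. The product pair is formaldehyde, `[CH2:5]=[O:6]`, in which C5 keeps two hydrogens, and the amine `C[CH:9](C)[NH:7]c1cc(F)cc(F)c1`. The new bonds in the amine are H5-C9 and H6-N7: C9 now bears a hydrogen beside its two methyl groups and N7, a single bond to C9 and its aryl ring, now bears a hydrogen as well. The six-membered ring and both fluorine atoms stand in the amine as they stand in the imine. Barriers from the separated molecules, in electronic energy, in the gas phase, on geometries optimised at B3LYP-D3(BJ)/def2-SVP. The barrier of this step: 26.2 kcal/mol at B3LYP/def2-SVP; 19.4 kcal/mol at B3LYP-D3(BJ)/def2-SVP; the move, -6.8 kcal/mol. The 50 steps of its class computed alike show -6.8 kcal/mol in the median for that change, eight of ten between -8.9 kcal/mol and -5.6 kcal/mol: this step lies inside that span. A next step of this class computed alike: its barrier at B3LYP/def2-SVP plus the class's median, give or take 2.1 kcal/mol, is what to expect at B3LYP-D3(BJ)/def2-SVP: it held in eight of ten or more of these steps. On this step itself 26.2 kcal/mol with the median added gives 19.4 kcal/mol, 0.0 kcal/mol from the 19.4 kcal/mol at B3LYP-D3(BJ)/def2-SVP: within that allowance; taken as it is, the barrier at B3LYP/def2-SVP misses that at B3LYP-D3(BJ)/def2-SVP by 6.8 kcal/mol; this step is one of the 50 steps counted. This step's barrier is better taken from ωB97M-V/def2-TZVP, which on the same geometries gives 31.3 kcal/mol.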